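`[CH2:5]=[N+:1]=[N-:3].C/[CH:4]=[CH:6]/C>>C[C@H:4]1[CH2:5][N:1]=[N:3][C@@H:6]1C`

`[CH2:5]=[N+:1]=[N-:3].COB(OC)/[CH:6]=[CH:4]/C>>COB(OC)[C@H:6]1[N:3]=[N:1][CH2:5][C@@H:4]1C`

One class holds both reactions shown: taken from left to right as drawn, either one is a 1,3-dipolar cycloaddition of a diazo compound to an alkene.

One group separates the two reactions: the group on C6, a methyl group in the methyl member and a dimethoxyboryl group in the dimethoxyboryl member. The left-hand side of each reaction holds two molecules. One is the diazo compound, with the chain C5, N1, N3, a formal positive charge on N1 and a formal negative charge on N3. The other is an alkene with a double bond between C4 and C6, and C4 carries a methyl group in both members. The right-hand side of each reaction holds one molecule, a five-membered ring of C4, C5, N1, N3 and C6, and the formal charges are gone. In both members, C5-C4 forms and N3-C6 forms; C5-N1 drops to a single bond, and C4-C6 drops to a single bond. The changed group is bonded directly to C6, an atom whose bonds change. On the left-hand side C6 is an alkene carbon; on the right-hand side it is a ring carbon bonded to N3. In the dimethoxyboryl member, the boron atom is the point of attachment to C6 on both sides.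

Which member has the lower, that is the more negative, reaction energy is said only for differences above 1.0 kcal/mol; structures are not part of the comparison: reactants and products are those optimised at B3LYP-D3(BJ)/def2-SVP for both levels; right-hand side less left-hand side, taken between the separate, relaxed molecules of the two sides: that is either member's reaction energy; what is compared throughout is the electronic reaction energy in the gas phase.

The reaction energies at M06-2X/def2-TZVP are -35.4 kcal/mol (the methyl member) and -33.6 kcal/mol (the dimethoxyboryl member), so that the methyl member lies 1.8 kcal/mol lower.

For the reaction energy at ωB97M-V/def2-TZVP the calculation returns -38.8 kcal/mol for the methyl member and -37.0 kcal/mol for the dimethoxyboryl member: a difference of 1.8 kcal/mol, and the methyl member lies lower.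

Run the dimethoxyboryl member's reaction forwards and the methyl member's backwards, on paper: the energy of that exchange is the dimethoxyboryl member's reaction energy less the methyl member's.

As the level changes, the methyl member's reaction energy shifts by -3.4 kcal/mol, the dimethoxyboryl member's by -3.4 kcal/mol; the difference is +1.8 kcal/mol both times: unchanged to the tenth.

In this class, where 134 pairs of 154 reactions are counted, 0.2 kcal/mol is the median size of a difference's change, 3.7 kcal/mol that of a reaction energy's shift; in eight pairs out of ten the change is 0.4 kcal/mol or less; 87 pairs can be ranked at M06-2X/def2-TZVP, and at ωB97M-V/def2-TZVP the ranking is unchanged in 82, reversed in none and lost, as too close, in 5; this pair is one of the pairs counted for the class.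

In the case of one more pair from this class, no correction is applied: the difference at M06-2X/def2-TZVP is taken over at ωB97M-V/def2-TZVP, and eight times out of ten that misses by 0.4 kcal/mol or less; in 82 of the 87 ranked pairs the lower member stays the same; single reaction energies are shifted at least twice as much, 3.7 kcal/mol against 0.2 kcal/mol in the median; the counts compare one setting with the other and give no verdict on either level.

The rule holds exactly here: the difference is the same to the tenth at both settings; and the methyl member keeps the lower reaction energy from M06-2X/def2-TZVP to ωB97M-V/def2-TZVP.

How often such an estimate holds was counted on some computed cases of the class; for further cases it may hold less often.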